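The step is drawn as `CO/[CH:4]=[CH:7]/CCC/[CH:1]=[C:2](\C(F)(F)F)[CH:8]=[CH2:3]>>CO[C@@H:4]1[CH2:3][CH:8]=[C:2](C(F)(F)F)[C@H:1]2CCC[C@H:7]21`. In the open-chain reactant a methoxy group sits on C4, one end of the C4-C7 double bond. A trifluoromethyl group sits on C2, which lies between C1 and C8, and a chain of three methylene carbons ties C7 to C1. C3-C4 and C1-C7 form. In the same step C8-C2 rises to a double bond, while C3-C8, C2-C1 and C4-C7 each drop to a single bond. The product holds a six-membered ring fused to a five-membered ring. The step drawn here, read from left to right, is an intramolecular Diels-Alder reaction. The ring fusion at the saddle point is cis.

From these structures the forecaster reasoned that the trifluoromethyl group would deplete the diene and lower its accepting orbital. It reasoned that the methoxy group would raise the donating orbital of the dienophile. The forecaster expected an asynchronous transition state whose charge transfer would lower the barrier relative to an unpolarized pairing. The barrier should then lie somewhat below that of an unactivated cycloaddition. For the reaction energy, the forecaster reasoned that two pi bonds would become two sigma bonds. It expected a strongly downhill step that the fused rings and the lost conjugation of the diene would trim slightly.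

For the energies in this discussion, energies are given in electronic energy at ωB97M-V/def2-TZVP//B3LYP-D3(BJ)/def2-SVP in the gas phase, unless something else is named, and a barrier is counted from the reactant at its lowest located minimum. The calculation arrives at a barrier of 27.9 kcal/mol in electronic energy above the reactant at its lowest located minimum at ωB97M-V/def2-TZVP//B3LYP-D3(BJ)/def2-SVP in the gas phase. On the height of the climb, the blind forecast of 23.0 kcal/mol for the barrier in electronic energy above the reactant at its lowest located minimum at ωB97M-V/def2-TZVP//B3LYP-D3(BJ)/def2-SVP in the gas phase lies 4.9 kcal/mol under the calculated value. The count can also open elsewhere on the path, and the same saddle point then has a barrier of 24.5 kcal/mol in electronic energy above the minimum at the reactant end of the path at ωB97M-V/def2-TZVP//B3LYP-D3(BJ)/def2-SVP in the gas phase.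

Turning to the level of theory, on the geometries optimised at B3LYP-D3(BJ)/def2-SVP, the saddle point's and those of the minima on both sides, the barrier in electronic energy above the reactant at its lowest located minimum in the gas phase comes to 22.6 kcal/mol at B3LYP-D3(BJ)/def2-SVP, 20.5 kcal/mol at PBE0-D3(BJ)/def2-SVP, 22.7 kcal/mol at PBE0-D3(BJ)/def2-TZVP, 29.2 kcal/mol at ωB97X-D/def2-TZVP and 27.9 kcal/mol at ωB97M-V/def2-TZVP. Each alternative can be held in turn beside the level of the geometries. Set against B3LYP-D3(BJ)/def2-SVP, PBE0-D3(BJ)/def2-SVP//B3LYP-D3(BJ)/def2-SVP lowers the barrier, counted from the reactant at its lowest located minimum, by 2.1 kcal/mol, both in electronic energy in the gas phase. Next, set against B3LYP-D3(BJ)/def2-SVP, PBE0-D3(BJ)/def2-TZVP//B3LYP-D3(BJ)/def2-SVP moves the barrier, counted from the reactant at its lowest located minimum, by 0.1 kcal/mol, which counts as about the same, both in electronic energy in the gas phase. The third comparison is this one: set against B3LYP-D3(BJ)/def2-SVP, ωB97X-D/def2-TZVP//B3LYP-D3(BJ)/def2-SVP raises the barrier, counted from the reactant at its lowest located minimum, by 6.6 kcal/mol, both in electronic energy in the gas phase.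

The medium comes at the end of the comparison: going from the gas phase to a conductor-like polarizable continuum model of acetonitrile at B3LYP-D3(BJ)/def2-SVP, in electronic energy, moves the barrier, counted from the reactant at its lowest located minimum, by 0.4 kcal/mol, which counts as about the same, and going from the gas phase to the SMD (solvation model based on density) continuum model of acetonitrile at B3LYP-D3(BJ)/def2-SVP, in electronic energy, moves the barrier, counted from the reactant at its lowest located minimum, by 0.2 kcal/mol, which counts as about the same. Two further continuum treatments complete it: going from the gas phase to a conductor-like polarizable continuum model of toluene at B3LYP-D3(BJ)/def2-SVP, in electronic energy, moves the barrier, counted from the reactant at its lowest located minimum, by 0.2 kcal/mol, which counts as about the same, and going from the gas phase to the SMD (solvation model based on density) continuum model of toluene at B3LYP-D3(BJ)/def2-SVP, in electronic energy, moves the barrier, counted from the reactant at its lowest located minimum, by 0.2 kcal/mol, which counts as about the same.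

The path closes with a reaction energy of -39.6 kcal/mol in electronic energy between the minima at the two ends of the path at ωB97M-V/def2-TZVP//B3LYP-D3(BJ)/def2-SVP in the gas phase. The calculation also records a reaction energy of -34.7 kcal/mol in electronic energy between the minima at the two ends of the path at B3LYP-D3(BJ)/def2-SVP in the gas phase. The overall step has a reaction energy of -41.8 kcal/mol in electronic energy between the separate, relaxed molecules of the two sides at ωB97M-V/def2-TZVP//B3LYP-D3(BJ)/def2-SVP in the gas phase. The blind forecast of -37.0 kcal/mol for the reaction energy in electronic energy between the separate, relaxed molecules of the two sides at ωB97M-V/def2-TZVP//B3LYP-D3(BJ)/def2-SVP in the gas phase lies 4.8 kcal/mol over the calculated value.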